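In `CC[C@@H]1[C@@H](C)[C@:2]2(C)[N:8]=[CH:5][C@H:1]1[N:6]=[N:3]2>>CC[C@@H]1[C@@H](C)[C:2](C)=[N:8][CH:5]=[CH:1]1.[N:6]#[N:3]` the bonds to be broken are C2-N3 and N6-C1, and C2-N8 and C1-C5 have to be made into double bonds. As drawn, from left to right, this step is a retro-Diels-Alder loss of dinitrogen from the bicyclic adduct of an azine and an alkene. The reactant `CC[C@@H]1[C@@H](C)[C@:2]2(C)[N:8]=[CH:5][C@H:1]1[N:6]=[N:3]2` is a bicycle with C1 and C2 as its bridgeheads, and three bridges of two atoms each join them. One bridge is N3 and N6, held by a nitrogen-nitrogen double bond; N3 sits on C2 and N6 on C1. Another is C5 and N8, held by a carbon-nitrogen double bond; N8 sits on C2 and C5 on C1. The third is a pair of saturated carbons, one with a methyl group, attached to C2, and one with an ethyl group, attached to C1. C2 carries a methyl group of its own and no hydrogen, while C1 and C5 each carry one hydrogen. The N3-N6 bridge leaves as dinitrogen `[N:6]#[N:3]`, where N3-N6 is a triple bond. The other product `CC[C@H]1[CH:1]=[CH:5][N:8]=[C:2](C)[C@@H]1C` is a six-membered ring with one nitrogen, N8, in which C5-N8 drops to a single bond, and the new double bonds stand between the methyl-bearing C2 and N8 and between C5 and C1. Geometries from B3LYP-D3(BJ)/def2-SVP; on them electronic energies in the gas phase, barriers from the reactant at its lowest located minimum. +1.3 kcal/mol: by so much this step's barrier moves from M06-2X/def2-TZVP, 9.6 kcal/mol, to ωB97M-V/def2-TZVP, 10.9 kcal/mol. The 376 steps of its class computed alike show +1.3 kcal/mol in the median for that change, eight of ten between +1.2 kcal/mol and +1.5 kcal/mol: this step lies inside that span. The rule to carry over to a next step of this class computed alike: barrier at M06-2X/def2-TZVP plus the class's median gives the barrier at ωB97M-V/def2-TZVP, within 0.2 kcal/mol for eight of ten or more of the steps counted. Left as it stands, this step's 9.6 kcal/mol at M06-2X/def2-TZVP lies 1.3 kcal/mol from its barrier at ωB97M-V/def2-TZVP; adding the median gives 10.9 kcal/mol and leaves 0.0 kcal/mol: within the allowance. This step is itself among the 376 steps counted.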